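`O=[N+]([O-])c1ccc([C:5]#[N+:4][CH2-:3])cc1.c1csc([C:7]#[CH:8])c1`

Exam question: how high is the barrier of the step below, and how does that number depend on the kind of energy and on the point from which it is counted?

The ring in which the bonds change has five atoms, C3, N4 and C5 from one partner and C7 and C8 from the other: `O=[N+]([O-])c1ccc([C:5]#[N+:4][CH2-:3])cc1.c1csc([C:7]#[CH:8])c1>>O=[N+]([O-])c1ccc([C:5]2=[N:4][CH2:3][CH:8]=[C:7]2c2cccs2)cc1`. The drawing shows two bonds that form, C5-C7 and C3-C8. C3 is the methylene end of the first partner, and C5 carries the nitrophenyl ring. C7 carries the thiophene ring, and C8 is the terminal alkyne carbon. The step drawn here, read from left to right, is a 1,3-dipolar cycloaddition of a nitrile ylide to an alkyne.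

Three questions are open. How high is the saddle point above the starting molecules? What becomes of that height from one kind of energy to the next? Where does it stand when the zero moves?

A height needs a convention: unless something else is named, an energy here is an electronic energy at ωB97M-V/def2-TZVP on geometries from B3LYP-D3(BJ)/def2-SVP in the gas phase, and a barrier is counted from the separated molecules. The answer for the bare electronic energy is a barrier in electronic energy above the separated molecules at ωB97M-V/def2-TZVP//B3LYP-D3(BJ)/def2-SVP in the gas phase that comes to 9.4 kcal/mol.

Zero-point energy is the first correction, and the step then has a barrier in electronic energy with zero-point energy above the separated molecules at ωB97M-V/def2-TZVP//B3LYP-D3(BJ)/def2-SVP in the gas phase that comes to 9.8 kcal/mol. Enthalpy brings a barrier in enthalpy above the separated molecules at ωB97M-V/def2-TZVP//B3LYP-D3(BJ)/def2-SVP in the gas phase that comes to 9.8 kcal/mol. Free energy is the next kind, and the calculation places on the step a barrier in free energy (harmonic, 1 atm) above the separated molecules at ωB97M-V/def2-TZVP//B3LYP-D3(BJ)/def2-SVP in the gas phase that comes to 22.4 kcal/mol. Treating the low modes brings a barrier in free energy (low modes after Grimme, 1 atm) above the separated molecules at ωB97M-V/def2-TZVP//B3LYP-D3(BJ)/def2-SVP in the gas phase that comes to 23.7 kcal/mol.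

The standard state of a free energy for a dissolved species is the reference concentration at which that species is taken to be present. On this footing the harmonic treatment gives a barrier in free energy (harmonic, 1 M) above the separated molecules at ωB97M-V/def2-TZVP//B3LYP-D3(BJ)/def2-SVP in the gas phase that comes to 20.5 kcal/mol. The treatment of the low modes gives a barrier in free energy (low modes after Grimme, 1 M) above the separated molecules at ωB97M-V/def2-TZVP//B3LYP-D3(BJ)/def2-SVP in the gas phase that comes to 21.8 kcal/mol. The shift between kinds can be read as well: at B3LYP-D3(BJ)/def2-SVP in the gas phase, free energy (low modes after Grimme, 1 M) in place of electronic energy raises the barrier, counted from the separated molecules, by 12.4 kcal/mol.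

From where is the count made? The two partners can stand apart, or they can sit in the complex that they form at the reactant end of the path. From that complex the step has a barrier in electronic energy above the complex of the two partners at ωB97M-V/def2-TZVP//B3LYP-D3(BJ)/def2-SVP in the gas phase that comes to 16.1 kcal/mol. In free energy the same zero gives a barrier in free energy (low modes after Grimme, 1 M) above the complex of the two partners at ωB97M-V/def2-TZVP//B3LYP-D3(BJ)/def2-SVP in the gas phase that comes to 16.5 kcal/mol. Counted from the complex of the two partners the barrier in electronic energy at B3LYP-D3(BJ)/def2-SVP in the gas phase is 11.2 kcal/mol higher than counted from the separated molecules. One caution: in a basis of this size each partner borrows the other's basis functions once the two are close, which lowers the complex and the transition state by a few kcal/mol against the separated molecules (basis-set superposition).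

The path ends with a -89.9 kcal/mol reaction energy in electronic energy between the minima at the two ends of the path at ωB97M-V/def2-TZVP//B3LYP-D3(BJ)/def2-SVP in the gas phase. Beside it stands a -80.4 kcal/mol reaction energy in electronic energy between the minima at the two ends of the path at B3LYP-D3(BJ)/def2-SVP in the gas phase.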